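What sits on the atoms that react? Begin with the trifluoromethyl member, `C[C:3]1=[C:7](C(F)(F)F)[CH2:9][C:4](=O)[O:8][CH2:2]1`. The ring is six-membered and holds one oxygen, O8, with C4 as its carbonyl carbon. C2 is a methylene group between O8 and C3. C9 is a methylene group between C4 and C7. C3 carries a methyl group in every member, and the ring double bond joins C3 to C7. The group that varies stands on C7, one bond away from C9 and one bond away from C3.

What has to change? Two ring bonds must break, C9-C4 and C2-O8. C9-C7 rises to a double bond, C3-C2 rises to a double bond, O8-C4 rises to a double bond, and C7-C3 drops to a single bond, all in the same step. Carbon dioxide, `O=C=O`, leaves, and what remains of the ring is a diene, here `C=C(C)C(=C)C(F)(F)F`.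

The six members differ in the group on C7. Three are aryl rings: 4-methoxyphenyl, as in `COc1ccc(C2=C(C)COC(=O)C2)cc1`, then pentafluorophenyl and 4-(trifluoromethyl)phenyl. Two are single halogen atoms, bromo and fluoro. The trifluoromethyl group stands apart as a carbon bearing three fluorines.

Can the drawn structures alone rank these six? The forecaster reasoned that anything stabilizing the developing double bond at C7 would lower the barrier. It expected that all three aryl groups would conjugate with that bond and sit below the small substituents. The forecaster expected that the 4-methoxyphenyl group would give the lowest barrier because it would be the best donor. The 4-(trifluoromethyl)phenyl ring should come next because it would still conjugate. The forecaster thought that two ortho fluorines would twist the pentafluorophenyl ring and weaken its conjugation, which should make it the highest of the aryls. Among the rest, bromo was expected lowest for its weak lone-pair donation. The trifluoromethyl group should stand above bromo because it would neither conjugate nor donate. Fluoro was expected highest of all because its inductive pull would destabilize the loosening system.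

What does the calculation say? Energies first need a convention: the level is ωB97M-V/def2-TZVP//B3LYP-D3(BJ)/def2-SVP in the gas phase and the energies are given in electronic energy, unless something else is named; a barrier is counted from the reactant at its lowest located minimum. The blind forecast that the barriers would rise in the order the 4-methoxyphenyl member, the 4-(trifluoromethyl)phenyl member, the pentafluorophenyl member, the bromo member, the trifluoromethyl member and the fluoro member does not hold: in rising order of the barrier in electronic energy above the reactant at its lowest located minimum at ωB97M-V/def2-TZVP//B3LYP-D3(BJ)/def2-SVP in the gas phase: the 4-methoxyphenyl member, 42.8 kcal/mol, and the fluoro member, 43.4 kcal/mol, about the same; the 4-(trifluoromethyl)phenyl member, 44.8 kcal/mol; the bromo member, 46.8 kcal/mol; the pentafluorophenyl member, 49.3 kcal/mol, and the trifluoromethyl member, 50.1 kcal/mol, about the same.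

How wide is that spread? The calculation gives a range of 7.3 kcal/mol between the lowest and the highest value of the barrier in electronic energy above the reactant at its lowest located minimum at ωB97M-V/def2-TZVP//B3LYP-D3(BJ)/def2-SVP in the gas phase in the series. Is the width tied to one functional? The second functional of this study returns a range of 7.4 kcal/mol between the lowest and the highest value of the barrier in electronic energy above the reactant at its lowest located minimum at B3LYP-D3(BJ)/def2-SVP in the gas phase in the series.

What of the energy between the two sides of the reaction? One sample is the trifluoromethyl member, with a reaction energy of 1.7 kcal/mol in electronic energy between the separate, relaxed molecules of the two sides at ωB97M-V/def2-TZVP//B3LYP-D3(BJ)/def2-SVP in the gas phase for the trifluoromethyl member. Another sample is the 4-methoxyphenyl member, with a reaction energy of 3.4 kcal/mol in electronic energy between the separate, relaxed molecules of the two sides at ωB97M-V/def2-TZVP//B3LYP-D3(BJ)/def2-SVP in the gas phase for the 4-methoxyphenyl member.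

The transition state comes next. How far have the two breaking bonds come there? Bond orders are Wiberg bond orders in the IAO basis, at B3LYP-D3(BJ)/def2-SVP. The transition state is central in all six members. The two breaking bonds have made 51% of their change in bond order on average at the transition state of the 4-methoxyphenyl member, and the two breaking bonds have made 54% of their change in bond order on average at the transition state of the trifluoromethyl member.

How evenly do the two change? The computed values run through a synchronicity of 0.55 at the transition state of the 4-methoxyphenyl member, a synchronicity of 0.61 at the transition state of the 4-(trifluoromethyl)phenyl member and a synchronicity of 0.64 at the transition state of the fluoro member. The other three members carry a synchronicity of 0.66 at the transition state of the bromo member, a synchronicity of 0.68 at the transition state of the pentafluorophenyl member and a synchronicity of 0.73 at the transition state of the trifluoromethyl member. Which of the two has travelled further? At the transition state of the 4-methoxyphenyl member, C9-C4 is less advanced than C2-O8. At the transition state of the trifluoromethyl member, C2-O8 is further along than C9-C4.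

Distances can be read straight from the geometries. The optimised saddle points of the aryl members show C9-C4 at 1.69 Å and C2-O8 at 2.28 Å at the transition state of the 4-methoxyphenyl member, C9-C4 at 1.72 Å and C2-O8 at 2.25 Å at the transition state of the 4-(trifluoromethyl)phenyl member and C9-C4 at 1.77 Å and C2-O8 at 2.21 Å at the transition state of the pentafluorophenyl member. The other three show C9-C4 at 1.75 Å and C2-O8 at 2.19 Å at the transition state of the fluoro member, C9-C4 at 1.76 Å and C2-O8 at 2.20 Å at the transition state of the bromo member and C9-C4 at 1.79 Å and C2-O8 at 2.15 Å at the transition state of the trifluoromethyl member.

Does the C9-C4 distance at the transition state go along with the barrier?

Among the six members, in every pair that differs in both, the lower barrier in electronic energy above the reactant at its lowest located minimum at ωB97M-V/def2-TZVP//B3LYP-D3(BJ)/def2-SVP in the gas phase goes with the shorter C9-C4 distance at the transition state; in six further pairs the barrier differs though that distance does not.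

Does the C2-O8 distance go along with the barrier as well?

Among the six members, in eight of the nine pairs that differ in both, the lower barrier in electronic energy above the reactant at its lowest located minimum at ωB97M-V/def2-TZVP//B3LYP-D3(BJ)/def2-SVP in the gas phase goes with the longer C2-O8 distance at the transition state, in the other one with the shorter; in four further pairs the barrier differs though that distance does not.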